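At the reactant end of the path stands `[H]/N=[C:7](/NC(C)=O)[N+:5]#[C-:6]`, an isocyanide whose nitrogen N5 is bonded to the imine carbon C7. That carbon also carries the imine nitrogen with its hydrogen and the nitrogen of an acetamide group. The terminal carbon C6, drawn with a formal negative charge, is attached to N5 alone, and N5 is drawn with a formal positive charge. The product `[H]/N=[C:7](/NC(C)=O)[C:6]#[N:5]` holds the same two-atom unit turned round: C6 is now the atom on C7, N5 is terminal, and the formal charges are gone. Reading one structure against the other gives the changes. The bond C7-C6 forms. The bond C7-N5 breaks. The imine and the acetamide group are drawn alike on both sides. C7, N5 and C6 are the reacting atoms, and at the transition state they make up a ring of three atoms.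

The drawings leave several matters open. How high is the barrier for this migration? Where on the path does the transition state lie? Do the bond changes occupy one stage or several? How does each of the bonds at C7 stand at the two ends of the stretch in which they change?

Two conventions are needed for what comes next. On the electronic descriptors, by bond order is meant the Wiberg bond order in the IAO basis, by charge the IAO charge. On the energies, what follows is electronic energy at B3LYP-D3(BJ)/def2-SVP in the gas phase wherever nothing else is named, with each barrier counted from the minimum at the reactant end of the path.

The place to look near the start of the stretch is C7, with its bonded neighbour N5 and the terminal C6 across from it: at 3% of the stretch of the path in which the bonds change the electronic energy at B3LYP-D3(BJ)/def2-SVP in the gas phase is 14.1 kcal/mol above the minimum at the reactant end of the path, with C7-C6 at 2.29 Å (bond order 0.05), C7-N5 at 1.45 Å (0.91).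

As to the manner of the change, along the path the bonds change in one stage. For the bond to nitrogen, the calculation finds that C7-N5 reaches half of its change at 49% of the stretch of the path in which the bonds change. For the bond to carbon, C7-C6 reaches half of its change at 60% of that stretch.

The next thing to locate is the top of the profile. In the computed path the transition state lies at 58% of that stretch, and judged by how far the bond changes have come, the transition state is central. The climb to that point comes out as a barrier of 37.7 kcal/mol in electronic energy above the minimum at the reactant end of the path at B3LYP-D3(BJ)/def2-SVP in the gas phase. A single-point evaluation on the same geometries yields a barrier of 32.8 kcal/mol in electronic energy above the minimum at the reactant end of the path at ωB97M-V/def2-TZVP//B3LYP-D3(BJ)/def2-SVP in the gas phase.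

What remains is the far end of the stretch, where the same two contacts at C7 are to be inspected again, now with C6 as the atom to watch at close range and N5 as the one across from it: at 97% of the stretch of the path in which the bonds change the electronic energy at B3LYP-D3(BJ)/def2-SVP in the gas phase is 16.5 kcal/mol above the minimum at the reactant end of the path, with C7-C6 at 1.52 Å (bond order 0.92), C7-N5 at 2.23 Å (0.05).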